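The ethyl member: `CC[C:4](=[CH2:1])[CH:3]=[O:5].C1[CH:8]=[CH:6]1>>CC[C:4]1=[CH:3][O:5][C@@H:6]2C[C@@H:8]2[CH2:1]1`. The chloro member: `Cl[C:4](=[CH2:1])[CH:3]=[O:5].C1[CH:8]=[CH:6]1>>Cl[C:4]1=[CH:3][O:5][C@H:6]2C[C@H:8]2[CH2:1]1`. The two reactions drawn here belong to one class: read from left to right, each is a hetero-Diels-Alder reaction of a heterodiene with an alkene.

A single group separates the two structures: the ethyl member bears an ethyl group on C4, and the chloro member bears a chlorine atom there. In both, the four-atom chain C1, C4, C3, O5 of an unsaturated aldehyde meets cyclopropene, whose three-membered ring holds the double bond C8-C6. Two bonds form: C1-C8 and O5-C6. C1-C4, C3-O5 and C8-C6 each drop to a single bond, and C4-C3 rises to a double bond; no pair of bonded atoms comes apart. C4 acquires no new neighbour and parts with none, and it is bonded directly to C1, which acquires one. Each product is a six-membered ring of O5, C3, C4, C1, C8 and C6 that shares C8-C6 with a three-membered ring, and it keeps the ethyl group or the chlorine atom on C4.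

The zero of both barriers is the separated molecules; electronic energy and the level B3LYP-D3(BJ)/def2-SVP hold for every barrier here; each structure is the one optimised in the gas phase, and the solvent model is laid on it by a single point; a gap is called only where it is larger than 1.0 kcal/mol. In the gas phase the calculation gives 12.0 kcal/mol for the ethyl member and 8.3 kcal/mol for the chloro member; between the two lies a gap of 3.7 kcal/mol, the chloro member being the lower. In a conductor-like polarizable continuum model of acetonitrile one finds a barrier of 13.0 kcal/mol for the ethyl member and of 8.8 kcal/mol for the chloro member; the gap is 4.2 kcal/mol, and the lower barrier is the chloro member's. Between the gas phase and the conductor-like model of acetonitrile the two barriers move by +1.0 kcal/mol (the ethyl member) and +0.5 kcal/mol (the chloro member); the chloro member's barrier less the ethyl member's makes a gap of -3.7 kcal/mol before the change and of -4.2 kcal/mol after, a move of 0.5 kcal/mol. With 110 pairs of 138 reactions of this class counted, barriers move by 1.0 kcal/mol in the median, gaps by 0.5 kcal/mol, each taken without its sign; in eight of ten pairs the gap moves by 1.3 kcal/mol at most; among the 65 pairs with a called gap in the gas phase the order is the same in the conductor-like model of acetonitrile for 63, the other way round for none and too close to call for 2; this pair is among those counted. Where a further pair of the class comes in, the gap in the conductor-like model of acetonitrile is usually found within 1.3 kcal/mol of the gap in the gas phase; the barriers themselves move at least twice as far: 1.0 kcal/mol in the median against 0.5 kcal/mol; none of these numbers says how accurate the continuum model is. With 0.5 kcal/mol, the move of this pair's gap lies within the 1.3 kcal/mol that eight of ten keep; the order of the two holds, with the chloro member the lower in the gas phase as in the conductor-like model of acetonitrile.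

How often such an estimate holds was counted on some computed cases of the class; for further cases it may hold less often.

Each member's transition state is the exo one; the endo paths are not compared here.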